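What changes, bond by bond, when this boron compound meets this aldehyde?

Begin with the drawing: `CO[B:4](OC)[CH2:7][C:6]#[CH:3].CC[CH:2]=[O:8]>>CC[C@@H:2]([CH:3]=[C:6]=[CH2:7])[O:8][B:4](OC)OC`. As drawn, from left to right, this step is a propargylboration of an aldehyde, in which the far end of the triple bond takes the carbonyl carbon over a ring of six.

On the left, B4 of the boron compound carries two methoxy groups and the methylene carbon C7. C7 is attached to C6, and C6 is joined by a triple bond to the terminal carbon C3, which bears one hydrogen. In the aldehyde, the carbonyl carbon C2 is double-bonded to O8 and carries one hydrogen and an ethyl group. On the right stands a single molecule. Two bonds are new there, C3-C2 and B4-O8, and C7-B4 is gone. C3-C6 drops to a double bond, C6-C7 rises to a double bond, and O8-C2 drops to a single bond. The three carbons C3, C6 and C7 now form an allene, with a methylene end at C7. B4 holds three oxygen atoms, O8 and those of the two methoxy groups. C2 bears O8, C3, the ethyl group and one hydrogen, and it is drawn with one defined configuration.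

The geometries come from B3LYP-D3(BJ)/def2-SVP and stay the same at both levels; electronic energies in the gas phase are used throughout; by reaction energy is meant the difference between the separate, relaxed molecules of the two sides. This step's reaction energy reads -47.1 kcal/mol at B3LYP-D3(BJ)/def2-SVP and -43.3 kcal/mol at ωB97M-V/def2-TZVP: a shift of +3.8 kcal/mol. Within the class, over 34 counted steps, the median shift is +3.8 kcal/mol, with eight of ten between +2.9 kcal/mol and +4.7 kcal/mol; among those counted, this step lies inside that span. With a further step of this class in hand, the class's rule gives that step's reaction energy at ωB97M-V/def2-TZVP as the one at B3LYP-D3(BJ)/def2-SVP plus 3.8 kcal/mol, give or take 0.9 kcal/mol, that span's farthest reach from its median; the margin is on the shift between the two levels alone, not on how accurate either level is. On this step -47.1 kcal/mol plus 3.8 kcal/mol gives -43.3 kcal/mol, which is the value computed at ωB97M-V/def2-TZVP to the tenth.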